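What would someone see first in `C#C[C:1]#[C:7][N:9](C)[C:4](C)=O` set beside `C#C[C:1](=[C:7]=[N:9]C)[C:4](C)=O`? The forecaster pictured the acetyl group changing its place from nitrogen to carbon within one molecule. The drawn structures show this much: N9-C4 breaks and C4-C1 forms. The four atoms C1, C7, N9 and C4 make up the ring of the transition state.

What should help the step? The forecaster reasoned that the lone pair on nitrogen would push electron density toward the carbon remote from it. It reasoned that the acetyl carbon would act as an electrophile toward that carbon, so that the barrier should stay below that of an unassisted four-centre shift.

What should stand against it? The forecaster thought that giving up the amide stabilisation would cost energy. It thought that the small ring and the bending of the linear alkyne would cost energy as well. The forecaster judged that the ethynyl group would not change the picture.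

Where should the saddle point sit between the two sides? The forecaster expected reactant and product to lie close in energy. The forecaster concluded that the transition state would therefore be central. It expected the forming bond to be somewhat long and expected the breaking bond to be clearly stretched but not severed.

What does the geometry of the saddle point look like? The calculation gives 2.31 Å for C4-C1 and 2.14 Å for N9-C4 at the transition state.

How far has each bond changed there? A word on the measure comes before the shares: the bond orders are of Wiberg's kind, in the IAO basis and the charges are IAO charges, at B3LYP-D3(BJ)/def2-SVP on the data set's geometries. The calculation gives C4-C1 with a bond order of 0.19 at the transition state and N9-C4 with a bond order of 0.25. On the shares of change: C4-C1 has made 19% of its change in bond order, and N9-C4 has made 79% of its change in bond order. N9-C4 is further along than C4-C1 at the transition state. On average the two forming and breaking bonds stand at 49% of their change in bond order at the transition state. The calculation also gives a synchronicity of 0.38 at the transition state.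

What of the other two bonds of the ring? The calculation finds N9-C7 with a bond order of 1.48 at the transition state and C7-C1 with a bond order of 2.01.

Where does the charge sit? The calculation puts a charge of 0.50 e on C4, a charge of -0.34 e on N9 and a charge of -0.21 e on C1.

How high is the saddle point? On the convention of the energies: barriers are counted from the reactant as the data set optimised it on its own; unless something else is named they are given in electronic energy, in the gas phase, at B3LYP-D3/TZVP. The energies are the RGD1 data set's own, at B3LYP-D3/TZVP; the set assigned the saddle point to this reaction with a trained classifier and reports no path followed from it at a DFT level; bond orders and charges are ours, at B3LYP-D3(BJ)/def2-SVP on the data set's geometries. The calculation gives a barrier of 61.6 kcal/mol in electronic energy at B3LYP-D3/TZVP in the gas phase (above the reactant as the data set optimised it on its own).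

How do the two sides compare? The calculation gives a -4.3 kcal/mol reaction energy in electronic energy at B3LYP-D3/TZVP in the gas phase (between the molecules of the two sides, each as the data set optimised it on its own). At this level the step is more downhill than the forecaster expected in placing the two sides close in energy. For the way back the calculation gives a reverse barrier in electronic energy at B3LYP-D3/TZVP in the gas phase (above the product as the data set optimised it on its own) that comes to 65.9 kcal/mol.

Now the verdicts, item by item. On the position of the transition state: the blind forecast that the transition state would be central holds: this is a central transition state. On the forming bond: the blind forecast of 2.05 Å for C4-C1 at the transition state is 0.26 Å shorter than the calculated value. On the breaking bond: the forecast of 1.80 Å for N9-C4 is 0.34 Å shorter than the calculated value. On the barrier: the blind forecast of 32.0 kcal/mol for the barrier in electronic energy at B3LYP-D3/TZVP in the gas phase (above the reactant as the data set optimised it on its own) lies 29.6 kcal/mol under the calculated value.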